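`Clc1ccc([N+:9](=[CH2:4])[CH-:8]/[CH:2]=[CH:7]\[CH3:3])cc1`

I look at the reacting atoms before anything else. C3 is a methyl carbon at the end of the chain, and it carries H3. Its neighbour C7 is drawn double to C2. C2 is joined to C8, a carbon with a formal minus charge, and C8 sits on N9. N9 has a formal plus charge, bears the para-chlorophenyl ring and is drawn double to C4, the methylene end. That is my inventory. The step as drawn is `Clc1ccc([N+:9](=[CH2:4])[CH-:8]/[CH:2]=[CH:7]\[CH3:3])cc1>>Clc1ccc([N:9]([CH3:4])/[CH:8]=[CH:2]\[CH:7]=[CH2:3])cc1`.

As drawn, from left to right, this step is a [1,6] shift of hydrogen from a methyl group, cis to the dipole on the far carbon of the vinyl group, to the methylene end of a vinyl azomethine ylide, giving an N-methyl-1-aminodiene.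

I read the changes off the drawing. H3 leaves C3 and lands on C4. H3-C4 forms and H3-C3 breaks. C3-C7 rises to a double bond, and so does C2-C8. C7-C2 drops to a single bond, and so does N9-C4. The product carries no formal charges. Now my questions. How high is the saddle point between these two structures? How far does that number differ from level to level? What reaction energy does each level give?

I fix the ground. The saddle point and the minima on both sides were optimised at B3LYP-D3(BJ)/def2-SVP. Every other level here is a single point on those structures. For what comes next, unless the sentence names something else, read every energy as electronic energy at B3LYP-D3(BJ)/def2-SVP in the gas phase and every barrier as measured from the reactant at its lowest located minimum.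

I take the shifts before the barriers, one level at a time, and I begin with the reference functional on a new basis set. With B3LYP-D3(BJ)/def2-SVP as the reference, B3LYP-D3(BJ)/def2-TZVP//B3LYP-D3(BJ)/def2-SVP gives a barrier, counted from the reactant at its lowest located minimum, that is 2.2 kcal/mol higher, in electronic energy in the gas phase. Now a new functional and a new basis set. With B3LYP-D3(BJ)/def2-SVP as the reference, M06-2X/6-311+G(d,p)//B3LYP-D3(BJ)/def2-SVP gives a barrier, counted from the reactant at its lowest located minimum, that is 2.0 kcal/mol higher, in electronic energy in the gas phase. Then a third functional, on the basis set of my opening single point. With B3LYP-D3(BJ)/def2-SVP as the reference, PBE0-D3(BJ)/def2-TZVP//B3LYP-D3(BJ)/def2-SVP moves the barrier, counted from the reactant at its lowest located minimum, by no more than 0.3 kcal/mol, in electronic energy in the gas phase: the two values count as about the same. A fourth functional comes now. With B3LYP-D3(BJ)/def2-SVP as the reference, ωB97X-D/6-311+G(d,p)//B3LYP-D3(BJ)/def2-SVP gives a barrier, counted from the reactant at its lowest located minimum, that is 1.3 kcal/mol higher, in electronic energy in the gas phase. I keep that functional and change the basis set. With B3LYP-D3(BJ)/def2-SVP as the reference, ωB97X-D/def2-TZVP//B3LYP-D3(BJ)/def2-SVP gives a barrier, counted from the reactant at its lowest located minimum, that is 1.9 kcal/mol higher, in electronic energy in the gas phase.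

Now the barriers themselves, in that order of levels, with the reference in front. The barrier in electronic energy above the reactant at its lowest located minimum in the gas phase, always with the saddle point and the minima on both sides as optimised at B3LYP-D3(BJ)/def2-SVP, comes to 5.2 kcal/mol at B3LYP-D3(BJ)/def2-SVP, 7.4 kcal/mol at B3LYP-D3(BJ)/def2-TZVP, 7.2 kcal/mol at M06-2X/6-311+G(d,p), 5.5 kcal/mol at PBE0-D3(BJ)/def2-TZVP, 6.5 kcal/mol at ωB97X-D/6-311+G(d,p) and 7.1 kcal/mol at ωB97X-D/def2-TZVP.

I turn to the far end of the path, the product against the reactant. The calculation gives a reaction energy that comes to -25.4 kcal/mol between the reactant and the product, each at its lowest located minimum, in electronic energy at B3LYP-D3(BJ)/def2-SVP in the gas phase. Next comes a reaction energy that comes to -25.0 kcal/mol between the reactant and the product, each at its lowest located minimum, in electronic energy at B3LYP-D3(BJ)/def2-TZVP//B3LYP-D3(BJ)/def2-SVP in the gas phase. I note a reaction energy that comes to -28.7 kcal/mol between the reactant and the product, each at its lowest located minimum, in electronic energy at M06-2X/6-311+G(d,p)//B3LYP-D3(BJ)/def2-SVP in the gas phase. Then there is a reaction energy that comes to -25.3 kcal/mol between the reactant and the product, each at its lowest located minimum, in electronic energy at PBE0-D3(BJ)/def2-TZVP//B3LYP-D3(BJ)/def2-SVP in the gas phase. I write down a reaction energy that comes to -28.6 kcal/mol between the reactant and the product, each at its lowest located minimum, in electronic energy at ωB97X-D/6-311+G(d,p)//B3LYP-D3(BJ)/def2-SVP in the gas phase. I close the list with a reaction energy that comes to -28.3 kcal/mol between the reactant and the product, each at its lowest located minimum, in electronic energy at ωB97X-D/def2-TZVP//B3LYP-D3(BJ)/def2-SVP in the gas phase.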